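Start with the drawing, `CSc1ccc([N:4]=[N+:9]=[N-:2])cc1.FC(F)(F)[C:8]#[N:1]>>CSc1ccc(-[n:4]2[n:9][n:2][n:1][c:8]2C(F)(F)F)cc1`: N4, the azide nitrogen at one end of the chain, is bonded directly to a benzene ring, and C8, the carbon of the cyano group, carries a trifluoromethyl group. The step drawn here, read from left to right, is a 1,3-dipolar cycloaddition of an organic azide to a cyano group.

Note to self on the partners. The left molecule is an aryl azide, `CSc1ccc([N:4]=[N+:9]=[N-:2])cc1`. Its chain is N4, N9, N2, with a formal plus charge drawn on N9 and a formal minus charge on N2. N2 is the terminal atom and bears nothing else, and N4 is the one chain atom with a substituent. On the benzene ring, a methylthio group stands para to the azide. The right molecule, `FC(F)(F)[C:8]#[N:1]`, is trifluoroacetonitrile. Its C8 is triple-bonded to N1, and N1 is terminal with no substituent.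

Now the bonds. Two bonds form: N4-C8 joins the substituted end of the azide to the cyano carbon, and N2-N1 joins the terminal azide nitrogen to the cyano nitrogen. C8-N1 is the triple bond of the cyano group on the left of the arrow and a ring bond on the right. N4-N9 and N9-N2, double bonds in the azide as drawn, are ring bonds on the right as well. What is new in `CSc1ccc(-[n:4]2[n:9][n:2][n:1][c:8]2C(F)(F)F)cc1` is a five-membered tetrazole ring of four nitrogens and one carbon, with the benzene ring on N4 and the trifluoromethyl group on C8.

Harmonic frequencies, geometries and energies all come from B3LYP-D3(BJ)/def2-SVP; ideal gases, 1 atm each, 298.15 K; both barriers are heights above the separated molecules; throughout this class two molecules meet at the saddle point. To the electronic barrier are added the changes in zero-point energy and thermal enthalpy and the entropy term, which is minus the temperature times the change in entropy. This step's barrier: 14.7 kcal/mol in electronic energy, 27.7 kcal/mol in free energy; the correction is +13.0 kcal/mol. Taken alone the entropy term amounts to +12.7 kcal/mol; joining two freely moving molecules into one unit at the saddle point trades translation and rotation for vibration. In the 31 steps counted for this class the median correction is +13.6 kcal/mol, four in five from +12.8 kcal/mol to +14.3 kcal/mol; this step's correction lies inside that range. The electronic barrier of a further step, raised by 13.6 kcal/mol, estimates the barrier in free energy; the margin, 0.8 kcal/mol, was enough for at least four in five counted steps. 14.7 kcal/mol plus 13.6 kcal/mol makes 28.3 kcal/mol; computed: 27.7 kcal/mol; the gap, 0.6 kcal/mol, lies inside the margin.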